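Question: how high is the barrier for the fragmentation of `C=C(C)COC(C)O` into `CC=O` and `CC1(C)CO1`, how long are the two breaking bonds at the transition state, and where along the path does that transition state lie?

The forecaster could see the drawn structures, the list of bonds that change, the method and the medium. It could see no energy, no length and no bond order from the calculation. What the structures show is this. The reaction is `C[C:4](C[O:5][CH:7](C)[OH:6])=[CH2:9]>>C[CH:7]=[O:6].C[C:4]1([CH3:9])C[O:5]1`. The hydroxyl hydrogen H6 sits on O6, and O6 is bonded to C7, which also carries a methyl group and the ether oxygen O5. A methylene group joins O5 to C4, and C4 is doubly bonded to the terminal carbon C9. In the step, H6-O6 breaks and C9-H6 forms. O5-C7 breaks and C4-O5 forms, which closes a ring of three atoms in the second product. C7-O6 rises to a double bond and C4-C9 drops to a single bond. At the transition state the reacting atoms H6, O6, C7, O5, C4 and C9 form a ring of six atoms.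

From this the forecaster reasoned toward a barrier. It reasoned, mistakenly, that the alkene carries nothing to help it take up a hydrogen at C9, when in fact the methyl group on C4 gives some help. The forecaster thought that O5 would be a weak nucleophile toward C4 while it was still being pulled away from C7. The small ring of the product was expected to give back little energy on the way up. The forecaster judged that the new carbonyl bond would be the only driving force, and that it would come in the second part of the process. The two methyl groups were expected to help somewhat, one by supporting positive character on C4 and one by supporting the developing aldehyde. The forecaster argued that the medium would give no assistance and that the cyclic array would be awkward to reach. As for geometry, the forecaster pictured the hydrogen transfer as partly advanced, with H6-O6 stretched. O5-C7 should be lengthened beyond a normal single bond yet should remain unbroken. The forecaster assumed that the bond changes would be spread evenly over the array, which should place the transition state in the middle of the path.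

Now the calculation, beginning with geometry. The hydroxyl bond starts as H6-O6 at 0.97 Å at the reactant end of the path, and the optimised saddle point has H6-O6 at 1.42 Å at the transition state. On this length, the forecast of 1.28 Å for H6-O6 was 0.14 Å too short, which counts as a hit. The bond from the ether oxygen to the acetal carbon starts as O5-C7 at 1.42 Å at the reactant end of the path, and the saddle point shows O5-C7 at 1.84 Å at the transition state. The forecast of 1.95 Å for O5-C7 was 0.11 Å too long, which counts as a hit. The two forming bonds stand there as C9-H6 at 1.25 Å and C4-O5 at 2.03 Å. The structure has a single imaginary frequency of 952i cm-1; of the stretching of the four forming and breaking bonds in the imaginary mode, H6-O6 makes up 57%, and of the stretching of the four forming and breaking bonds in the imaginary mode, C9-H6 makes up 38%.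

The energy comes next, and its convention must be fixed: barriers are counted from the minimum at the reactant end of the path; unless something else is named they are given in electronic energy, in the gas phase, at B3LYP-D3(BJ)/def2-SVP. The climb from the hemiacetal comes out as a 54.0 kcal/mol barrier in electronic energy above the minimum at the reactant end of the path at B3LYP-D3(BJ)/def2-SVP in the gas phase. For the height, the blind forecast of 52.0 kcal/mol for the barrier in electronic energy above the minimum at the reactant end of the path at B3LYP-D3(BJ)/def2-SVP in the gas phase was 2.0 kcal/mol too low, which counts as a hit. Across the whole step the calculation finds a reaction energy of 12.3 kcal/mol in electronic energy between the minima at the two ends of the path at B3LYP-D3(BJ)/def2-SVP in the gas phase.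

What remains is how far each bond has come at the saddle point. Here bond orders are Wiberg bond orders in the IAO basis and charges are IAO charges. For the hydrogen transfer, H6-O6 has made 68% of its change in bond order at the transition state, and C9-H6 has made 60% of its change in bond order. For the two bonds at the ether oxygen, O5-C7 has made 52% of its change in bond order, and C4-O5 has made 36% of its change in bond order. The bond changes are thus spread less evenly than the forecaster assumed. Over the set, the four forming and breaking bonds have made 54% of their change in bond order on average. Concerning the place of the saddle point on the path, the blind forecast that the transition state would be central holds: the transition state is central.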